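`COC(=O)[C:4](C)=[N+:9]=[N-:3].Br[C:1]#[CH:8]`

Two bonds have to be made, C4-C8 and N3-C1, in `COC(=O)[C:4](C)=[N+:9]=[N-:3].Br[C:1]#[CH:8]>>COC(=O)[C@:4]1(C)[N:9]=[N:3][C:1](Br)=[CH:8]1`. No bond breaks outright. C4-N9 drops to a single bond, and C8-C1 drops from a triple to a double bond.

Now look at what each partner brings. On the left stands a diazo ester. C4 carries the methyl group and the methyl ester group, and it is double-bonded to N9. N9 carries the formal plus charge and is double-bonded in turn to N3, which carries the formal minus charge. So C4, N9 and N3 make a chain of three atoms, and its two ends are C4 and N3. The other partner is bromoacetylene, a unit of two carbons: C1 carries the bromine, C8 carries the hydrogen, and a triple bond joins them.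

The labels show how the ends pair up. C4 bonds to C8, the carbon with the hydrogen, and N3 bonds to C1, the carbon with the bromine. Closing both links gives a five-membered ring, which runs C4, N9, N3, C1, C8 and back to C4. In the product as drawn, C4 is bonded to four different groups: the ester group, the methyl group, N9 and C8. It is a stereocentre, drawn as one mirror form. N9 and N3 are joined by a double bond in the ring, C1 keeps its bromine, C8 keeps its hydrogen, and the product carries no formal charges.

At the saddle point the reacting atoms form a ring of five atoms, and the ester carbonyl group is s-trans to the reacting C4-N9 double bond.

Energies are electronic, at B3LYP-D3(BJ)/def2-SVP; the barrier is counted from the complex of the two partners; each number in a solvent rests on single points at the gas-phase geometries and is set against the gas phase; 0.5 kcal/mol or less counts as about the same. The calculation gives this step a barrier of 19.3 kcal/mol in the gas phase. In acetonitrile the conductor-like model lowers the barrier by 0.2 kcal/mol and SMD lowers it by 1.2 kcal/mol: the first counts as about the same as in the gas phase. In toluene the conductor-like model lowers the barrier by 0.1 kcal/mol and SMD lowers it by 0.9 kcal/mol: the first counts as about the same as in the gas phase. Acetonitrile and toluene leave the barrier about where the other does, 0.1 kcal/mol apart, both in the conductor-like model. The charges are IAO charges. The labelled atoms are C4, N9 and N3 of the diazo ester and C1 and C8 of bromoacetylene: C4-C8 and N3-C1 form, C4-N9 drops to a single bond, and C8-C1 drops to a double bond. At the transition state the labelled atoms bear 0.19 e less charge, signs aside, than at the reactant end of the path. Of every 100 steps computed alike whose labelled atoms bear over 0.10 e less charge, signs aside, at the transition state, acetonitrile in the conductor-like model lowers the barrier in 31, leaves it about the same in 35 and raises it in 34: this step is one of the 35 with about the same barrier; in SMD acetonitrile lowers this step's barrier.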